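`COc1ccc(C[CH2:8][C:3](=O)[CH:4]=[N+:1]=[N-:9])cc1`

Three bonds have to be made or broken here: C8-C4 forms, while C8-C3 and C4-N1 break, so C8 passes with all it carries from C3 to C4. In the same step C3-C4 rises to a double bond, and N1 and N9 leave the molecule joined to each other alone, as dinitrogen, `N#N`, where a triple bond links them.

The reactant is `COc1ccc(C[CH2:8][C:3](=O)[CH:4]=[N+:1]=[N-:9])cc1`. Read from the left, a methoxy group sits on a benzene ring, and para to it the ring carries a methylene group. That methylene group is bound to C8, another methylene carbon with two hydrogens. C8 is bound to C3, the carbon of a ketone carbonyl group. The neighbour of C3 on its other side is C4, which bears one hydrogen and the diazo group. Within that group N1 is the inner nitrogen, bound to C4 and drawn with a formal positive charge, and N9 is the terminal nitrogen, drawn with a formal negative charge.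

The product is `COc1ccc(C[CH2:8][CH:4]=[C:3]=O)cc1`, a ketene. Its cumulated chain runs from C4 through C3 to the oxygen: C3 is doubly bound to both and to no other atom. C4 carries its hydrogen and C8. Beyond C8 the drawing stays as it was: the benzylic methylene group remains on C8, the ring remains on that methylene group, and the methoxy group remains para to the chain. In the product the ring stands two methylene groups away from C4, the same two that separated it from C3 in the reactant.

56 reactions that we have computed ourselves make up a card of this reaction's class: each, as drawn, a Wolff rearrangement, each with a path that joins its two ends; all of them start from a diazoketone whose carbonyl carbon is bound to a CH2 group; the card was counted without this reaction, of which the same holds. The level is ωB97M-V/def2-TZVP//B3LYP-D3(BJ)/def2-SVP in the gas phase, the energies are electronic, and a barrier counts from the minimum at the reactant end of the path. From 33.0 kcal/mol to 36.1 kcal/mol run the middle eight tenths of the card's barriers; their median, 34.0 kcal/mol, is what the card estimates for this reaction. Tried on its own members, each left out in turn, the median of the others misses the calculated barrier by 1.0 kcal/mol on the mean; 88% of these estimates lie within two kcal/mol. Calculated, this reaction's barrier is 34.2 kcal/mol. Against the card's middle eight tenths this barrier lies inside the span. The estimate is 0.2 kcal/mol too low; this miss is smaller than the card's mean error, 1.0 kcal/mol. At the saddle point, for C8-C4 the card's middle eight tenths run from 2.20 Å to 2.24 Å; the median of all, 2.22 Å, is the estimate; the calculated length, 2.23 Å, lies 0.01 Å from it; for C8-C3 the card's middle eight tenths run from 1.59 Å to 1.64 Å; the median of all, 1.60 Å, is the estimate; the calculated length, 1.60 Å, lies 0.00 Å from it; for C4-N1 the card's middle eight tenths run from 2.11 Å to 2.23 Å; the median of all, 2.19 Å, is the estimate; the calculated length, 2.17 Å, lies 0.02 Å from it. The saddle point is early, judged by how far the bond changes have come.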